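This discussion concerns one computed path of one molecule, and it begins at the reactant end, where every bond stands as drawn on the left of the arrow in `C[Si](C)(C)C[C@@H:6]1[C:2](=O)[CH:5]=[C:9]1Cl>>C[Si](C)(C)C/[CH:6]=[C:9](/Cl)[CH:5]=[C:2]=O`. The left-hand structure holds a four-membered ring. Its atoms are C2, C5, C9 and C6, in that order. C2 carries the carbonyl oxygen, C5 and C9 share the ring double bond, C9 carries the chlorine, and C6 carries one hydrogen and the trimethylsilylmethyl group. The right-hand structure holds an open chain that runs from C6 through C9 and C5 to C2 and on to the oxygen. Each substituent stays on its carbon across the arrow: the chlorine on C9, the trimethylsilylmethyl group on C6. As drawn, from left to right, this step is an electrocyclic ring opening of a cyclobutenone to a vinylketene.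

Reading the two drawings against each other, C2-C6 breaks and the ring is lost. C2-C5 rises to a double bond, C9-C6 rises to a double bond, and C5-C9 drops to a single bond. Every pair of atoms bonded on the right is already bonded on the left, so the drawing shows a bond lost and none gained. What the drawings leave open is how high the path goes and where along it the changes take place; for these the calculation must speak. What follows is electronic energy at B3LYP-D3(BJ)/def2-SVP in the gas phase wherever nothing else is named, with each barrier counted from the minimum at the reactant end of the path. By bond order is meant the Wiberg bond order in the IAO basis. Along the path the bonds change in one stage.

The bond to watch is C2-C6, the one that breaks. What length and bond order does it have partway up the climb? 26% into the stretch of the path in which the bonds change, the electronic energy at B3LYP-D3(BJ)/def2-SVP in the gas phase stands at 19.3 kcal/mol above the minimum at the reactant end of the path; C2-C6 is 1.87 Å long (bond order 0.68).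

How high is the barrier that the path crosses? The climb comes out as a 26.1 kcal/mol barrier in electronic energy above the minimum at the reactant end of the path at B3LYP-D3(BJ)/def2-SVP in the gas phase. Beside it stands a 29.3 kcal/mol barrier in electronic energy above the minimum at the reactant end of the path at ωB97M-V/def2-TZVP//B3LYP-D3(BJ)/def2-SVP in the gas phase.

Where on the path does the transition state lie? The transition state comes at 54% of the stretch of the path in which the bonds change. How far has the breaking bond C2-C6 gone in its change of bond order there? At the transition state the breaking bond stands at 59% of its change in bond order; under 40% counts as early and over 60% as late, so it is central; the per cent of the stretch measures something else, the place on the way. The atoms to look at once more are C2 and C6. What length and order does C2-C6 show at that point? 54% into the stretch of the path in which the bonds change, the electronic energy at B3LYP-D3(BJ)/def2-SVP in the gas phase stands at 26.1 kcal/mol above the minimum at the reactant end of the path; C2-C6 is 2.13 Å long (bond order 0.40).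

From the point at 54% of that stretch the energy has 29.6 kcal/mol yet to fall to the minimum at the product end of the path. The calculation gives a -3.5 kcal/mol reaction energy in electronic energy between the minima at the two ends of the path at B3LYP-D3(BJ)/def2-SVP in the gas phase.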